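When `C=[N+]=[N-]` adds across the triple bond of `CC#CCCC`, what changes once the propyl group on that triple bond is swapped for a difluoromethyl group, as in `CC#CC(F)F`? The propyl member is drawn as `[CH2:2]=[N+:5]=[N-:4].CCC[C:9]#[C:3]C>>CCC[C:9]1=[C:3](C)[CH2:2][N:5]=[N:4]1`, the difluoromethyl member as `[CH2:2]=[N+:5]=[N-:4].C[C:3]#[C:9]C(F)F>>C[C:3]1=[C:9](C(F)F)[N:4]=[N:5][CH2:2]1`. The atom labels run alike in both. Two bonds form, C2-C3 and N4-C9. The product in each case holds a ring of five atoms: C2, C3, C9, N4 and N5. The changed group stands on C9, an atom that gains a bond. C3, at the other end of the triple bond, carries a methyl group in both members.

Three things are open. How high is the barrier in each member? How far has each new bond come at the transition state? Where does charge sit on the reacting atoms?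

The setting, unless another is named: electronic energy, ωB97M-V/def2-TZVP//B3LYP-D3(BJ)/def2-SVP, the gas phase, with a barrier measured from the complex of the two partners. Start with the height of the step itself: in the calculation, from the difluoromethyl member to the propyl member the barrier in electronic energy above the complex of the two partners at ωB97M-V/def2-TZVP//B3LYP-D3(BJ)/def2-SVP in the gas phase goes up by 3.9 kcal/mol, from 19.0 kcal/mol to 22.9 kcal/mol.

Bond orders are Wiberg bond orders in the IAO basis and charges are IAO charges, at B3LYP-D3(BJ)/def2-SVP. Now the transition states. In each member the reacting atoms form a ring of five atoms, and the transition state is early in both members. The group sits on C9. The bond to ask about is N4-C9, then C2-C3 at the methyl-bearing end. How far has each of them come? The two members are about the same in the share of its change in bond order that C2-C3 has made, the share of its change in bond order that N4-C9 has made and the charge on C2, all at the transition state.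

Next, where the step ends, with the ring closed: the reaction energy in electronic energy between the minima at the two ends of the path at ωB97M-V/def2-TZVP//B3LYP-D3(BJ)/def2-SVP in the gas phase for the difluoromethyl member, -54.7 kcal/mol, is lower than that for the propyl member, -52.3 kcal/mol.

That leaves the charges on the atoms of the new bonds, beginning at the carbon that bears the changed group. At C9, the charge on C9 at the transition state of the propyl member, -0.09 e, is more positive than that at the transition state of the difluoromethyl member, -0.14 e. For the nitrogen end of that new bond, the calculation has N4 with a charge of -0.10 e at the transition state of the propyl member, beside N4 with a charge of -0.08 e at the transition state of the difluoromethyl member. Across the ring, at the carbon with the methyl group, the charge on C3 at the transition state of the propyl member, -0.08 e, is more negative than that at the transition state of the difluoromethyl member, -0.02 e.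

Does the charge on C3 go along with the barrier here?

In this pair the lower barrier in electronic energy above the complex of the two partners at ωB97M-V/def2-TZVP//B3LYP-D3(BJ)/def2-SVP in the gas phase goes with the less negative charge on C3 at the transition state.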